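`CCC[C:8](=[CH2:3])[N-:9][N+:6]#[C:7]c1ccccc1`

Which bonds have to be made and which broken between C7, C3, C8, N9 and N6 in `CCC[C:8](=[CH2:3])[N-:9][N+:6]#[C:7]c1ccccc1>>CCC[C:8]1=[N:9][N:6]=[C:7](c2ccccc2)[CH2:3]1`?

The step drawn here, read from left to right, is a 1,5-electrocyclisation of an N-vinyl nitrile imine.

What is the molecule on the left? It is an open chain of five reacting atoms in a row: C3, C8, N9, N6, C7. C3 is a terminal methylene carbon, double-bonded to C8. C8 is single-bonded to N9, which carries a formal negative charge. N9 is single-bonded to N6, which carries a formal positive charge, and N6 is triple-bonded to C7. The two formal charges stand on neighbouring nitrogen atoms, and the molecule as a whole is neutral.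

What is the molecule on the right? The product is a five-membered ring of three carbon atoms and two adjacent nitrogen atoms, and it carries no formal charge. Going round it, C3 is single-bonded to C8, C8 is double-bonded to N9, N9 is single-bonded to N6, N6 is double-bonded to C7, and C7 is single-bonded to C3.

Which bonds change between these two structures? C7-C3 forms, and it is the one new bond, joining the two ends of the chain. No bond breaks outright. C8-C3 drops to a single bond. N9-C8 rises to a double bond. C7-N6 goes from the triple bond as drawn to a double bond. N9-N6 is drawn as a single bond on both sides.

What sits on the reacting atoms? C7 bears a phenyl group and keeps it in the product. C8 bears a straight propyl chain and keeps that too. C3 carries two hydrogen atoms and no other group, so the new bond joins a methylene carbon to the carbon that bears the phenyl group. N9 and N6 carry no substituent on either side of the arrow. In the product, the phenyl group and the propyl chain stand on the two carbons that flank C3. No bond within the phenyl group or the propyl chain is among those that change.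

Energies are electronic, at B3LYP-D3(BJ)/def2-SVP in the gas phase, counted from the minimum at the reactant end of the path; how far a bond has come means the share made of its change in Wiberg bond order between the path's two ends. The step has a barrier of 17.0 kcal/mol and a reaction energy of -40.0 kcal/mol. At the saddle point C7-C3 measures 2.39 Å (bond order 0.32).

At the saddle point the forming bond has come 27% of its way; its class, 104 steps computed alike, has a median of 26%, with eight of ten from 25% to 28%: this step lies at the upper edge of that span, within a point of its end. Up to a reaction energy of -39.9 kcal/mol, their median, these steps make up the more downhill half, with saddle points at a median of 26%; the other half at 27%: within a point of each other: in this class the two halves do not part; this step is of the more downhill half. Three classes, computed alike and ordered by their median reaction energies, each with that median and, behind it, the median of how far the bonds have come at its saddle points: this step's own class, 104 steps: -39.9 kcal/mol, 26%; 39 steps of the kind a 1,4-shift of a hydrogen from the syn alkyl group of a carbonyl oxide to its end oxygen: -17.0 kcal/mol, 43%; 73 steps of the kind a 1,5-electrocyclisation of a vinyldiazo compound to a 3H-pyrazole: -2.4 kcal/mol, 41%. In this step's class the bonds have come within 2 points of the class's median in eight of ten or more of the steps: so much to allow for on a next step of the class. With the geometries unchanged, a better level, ωB97M-V/def2-TZVP, gives this step a reaction energy of -51.0 kcal/mol. At ωB97M-V/def2-TZVP the median reaction energy for this step's class would be about -51 kcal/mol in place of -39.9 kcal/mol. At ωB97M-V/def2-TZVP the median reaction energy for the 1,5-electrocyclisation of a vinyldiazo compound to a 3H-pyrazole would be about -9 kcal/mol in place of -2.4 kcal/mol.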